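`CC(C)(C)[C:5](=[CH2:4])[CH2:8][Se@@:7](C)=[O:9]`

The bonds change in a ring of five atoms: C4, C5, C8, Se7 and O9. Going around: C4 to C5, C5 to C8, C8 to Se7, Se7 to O9, and O9 back to C4 through the new bond. The reaction as drawn, for reference: `CC(C)(C)[C:5](=[CH2:4])[CH2:8][Se@@:7](C)=[O:9]>>CC(C)(C)[C:5]([CH2:4][O:9][Se:7]C)=[CH2:8]`.

As drawn, from left to right, this step is a [2,3]-sigmatropic rearrangement of an allylic sulfoxide or selenoxide (the Mislow-Evans type).

Left side. C5 carries the tert-butyl group and is double-bonded to the methylene carbon C4. Its other neighbour is the methylene carbon C8, which is bonded to Se7. Se7 carries a methyl group and the oxygen O9, drawn with a double bond. Right side. O9 is bonded to both C4 and Se7, Se7 keeps its methyl group, and the double bond runs from C5 to C8. Count the neighbours of Se7 on each side: C8, the methyl carbon and O9 on the left, O9 and the methyl carbon on the right. C4 has C5 on both sides and picks up O9 on the right. So the new bond is C4-O9, and C8-Se7 breaks. As drawn, C5-C8 rises to a double bond, C4-C5 drops to a single bond and Se7-O9 drops to a single bond.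

Things to pin down: where the transition state lies on the path, how high it is, and how far the bonds have changed there.

Ground rules for these notes: barriers are counted from the minimum at the reactant end of the path; unless something else is named they are given in electronic energy, in the gas phase, at B3LYP-D3(BJ)/def2-SVP. By bond order is meant the Wiberg bond order in the IAO basis. The path runs in one stage.

Watch C4 and O9 across the ring, and C8-Se7 too: at 23% of the stretch of the path in which the bonds change the electronic energy at B3LYP-D3(BJ)/def2-SVP in the gas phase is 6.0 kcal/mol above the minimum at the reactant end of the path, with C4-O9 at 2.44 Å (bond order 0.13), C8-Se7 at 2.30 Å (0.61).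

Where does the transition state lie? The transition state lies at 48% of the stretch of the path in which the bonds change.

What do C4-O9 and C8-Se7 look like there? At 48% of the stretch of the path in which the bonds change the electronic energy at B3LYP-D3(BJ)/def2-SVP in the gas phase is 9.2 kcal/mol above the minimum at the reactant end of the path, with C4-O9 at 2.13 Å (bond order 0.32), C8-Se7 at 2.52 Å (0.41).

How high is it? The climb comes out as a 9.2 kcal/mol barrier in electronic energy above the minimum at the reactant end of the path at B3LYP-D3(BJ)/def2-SVP in the gas phase, and next to that stands a 16.5 kcal/mol barrier in electronic energy above the minimum at the reactant end of the path at ωB97M-V/def2-TZVP//B3LYP-D3(BJ)/def2-SVP in the gas phase.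

How far have the forming and breaking bonds come there? The two forming and breaking bonds have made 40% of their change in bond order at the transition state, on average: by that measure (under 40% early, over 60% late) it is central; where it lies on the way, in per cent of the stretch, is another measure.

Now C4-O9 and C8-Se7 once more: at 100% of the stretch of the path in which the bonds change the electronic energy at B3LYP-D3(BJ)/def2-SVP in the gas phase is 8.8 kcal/mol below the minimum at the reactant end of the path, with C4-O9 at 1.46 Å (bond order 0.91), C8-Se7 at 2.92 Å (0.05).

At 100% of that stretch the path is not yet at its end: the energy there lies 9.8 kcal/mol above the minimum at the product end of the path. Overall the calculation finds a reaction energy of -18.6 kcal/mol in electronic energy between the minima at the two ends of the path at B3LYP-D3(BJ)/def2-SVP in the gas phase.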